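A: Start with the drawn structure, `NC1=C[CH:8]=[N:3]C1O`. It is a ring of five atoms. C8 carries H8 and is drawn with a double bond to N3. On its other side N3 is bonded to the ring carbon that bears the hydroxyl group. On its other side C8 is bonded to an alkene carbon, and the next carbon along bears the amino group.

B: And the product?

A: `NC1=C[C-:8]=[NH+:3]C1O`. The former H8 now sits on N3, which is drawn with a positive formal charge, and C8 is drawn with a negative one. C8-H8 breaks and N3-H8 forms, in the same step.

B: The two atoms are direct neighbours. What does that mean for the saddle point?

A: There the reacting atoms C8, H8 and N3 form a ring of three atoms. The saddle point and the minima on both sides were optimised at B3LYP-D3(BJ)/def2-SVP; every other level is a single point on those structures.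

B: Then my questions are these. How high is the barrier, and by how much does the number differ once the level is changed? First the convention, please.

A: Here it is: what follows is electronic energy at B3LYP-D3(BJ)/def2-SVP in the gas phase wherever nothing else is named, with each barrier counted from the minimum at the reactant end of the path.

B: Begin with the dispersion term alone.

A: The computed answer is that at B3LYP-D3(BJ)/def2-SVP, in electronic energy, the D3(BJ) dispersion term moves the barrier, counted from the minimum at the reactant end of the path, by 0.1 kcal/mol, which counts as about the same.

B: Next, the two levels with the other basis set.

A: For one of them, in electronic energy in the gas phase, the change from B3LYP-D3(BJ)/def2-SVP to M06-2X/def2-TZVP//B3LYP-D3(BJ)/def2-SVP moves the barrier, counted from the minimum at the reactant end of the path, by 0.4 kcal/mol, which counts as about the same.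

B: And the other one?

A: In that case, in electronic energy in the gas phase, the change from B3LYP-D3(BJ)/def2-SVP to ωB97M-V/def2-TZVP//B3LYP-D3(BJ)/def2-SVP lowers the barrier, counted from the minimum at the reactant end of the path, by 1.3 kcal/mol.

B: Now the barriers themselves, in that order of levels.

A: For the transfer of H8, keeping the structures of the saddle point and of the minima on both sides as B3LYP-D3(BJ)/def2-SVP gave them, the barrier in electronic energy above the minimum at the reactant end of the path in the gas phase is 76.2 kcal/mol at B3LYP-D3(BJ)/def2-SVP, 76.1 kcal/mol at B3LYP/def2-SVP, 75.8 kcal/mol at M06-2X/def2-TZVP and 74.9 kcal/mol at ωB97M-V/def2-TZVP.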